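A: Take the step as drawn: `CCC[C:4](=[CH2:9])[CH2:3][B-:6](F)(F)[N+:7](C)=[CH2:1]>>CCC[C:4]([CH2:9][CH2:1][N:7](C)[B:6](F)F)=[CH2:3]`. On the left, B6 carries two fluorine atoms and is bound to N7 and to the methylene C3. C3 leads on to C4, which bears a propyl chain and a double bond to the methylene C9. N7 bears a methyl group and a double bond to the methylene C1. N7 has the positive formal charge and B6 the negative one.

B: And on the right of the arrow?

A: C9-C1 forms and C3-B6 breaks. C4-C3 rises to a double bond, C9-C4 drops to a single bond, and N7-C1 drops to a single bond. The right side has no formal charges.

A: The step drawn here, read from left to right, is a transfer of the allyl group from boron to the imine carbon within the adduct of an allylborane with an imine, over a ring of six, giving an aminoborane.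

B: Where do the structures come from?

A: The saddle point and the minima on both sides were optimised at B3LYP-D3(BJ)/def2-SVP in gas phase, and every other level here is a single point on those structures. At the saddle point, the reacting atoms form a chair.

B: How high is that saddle point, and what does each other level do to the number? Same functional, other basis set first: what comes of B3LYP-D3(BJ)/6-31G(d)?

A: Here the level is B3LYP-D3(BJ)/def2-SVP in the gas phase, energies are told in electronic energy and a barrier is measured from the reactant at its lowest located minimum, save where something else is named. Set against B3LYP-D3(BJ)/def2-SVP, B3LYP-D3(BJ)/6-31G(d)//B3LYP-D3(BJ)/def2-SVP moves the barrier, counted from the reactant at its lowest located minimum, by 0.6 kcal/mol: the two values count as about the same; both barriers are in electronic energy in the gas phase.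

B: Now another functional on the original basis set, PBE0-D3(BJ)/def2-SVP?

A: Set against B3LYP-D3(BJ)/def2-SVP, PBE0-D3(BJ)/def2-SVP//B3LYP-D3(BJ)/def2-SVP lowers the barrier, counted from the reactant at its lowest located minimum, by 1.9 kcal/mol; both barriers are in electronic energy in the gas phase.

B: Next, a third functional with two basis sets, ωB97X-D/def2-SVP and ωB97X-D/6-311+G(d,p).

A: Take them in that order. Set against B3LYP-D3(BJ)/def2-SVP, ωB97X-D/def2-SVP//B3LYP-D3(BJ)/def2-SVP raises the barrier, counted from the reactant at its lowest located minimum, by 1.3 kcal/mol; both barriers are in electronic energy in the gas phase. For the second basis set, set against B3LYP-D3(BJ)/def2-SVP, ωB97X-D/6-311+G(d,p)//B3LYP-D3(BJ)/def2-SVP raises the barrier, counted from the reactant at its lowest located minimum, by 2.5 kcal/mol; both barriers are in electronic energy in the gas phase.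

B: And the last level, ωB97M-V/def2-TZVP?

A: Set against B3LYP-D3(BJ)/def2-SVP, ωB97M-V/def2-TZVP//B3LYP-D3(BJ)/def2-SVP raises the barrier, counted from the reactant at its lowest located minimum, by 2.8 kcal/mol; both barriers are in electronic energy in the gas phase.

B: Those are shifts. What are the barriers themselves, in the same order, starting from the level of the geometry?

A: The step starts from a barrier of 3.7 kcal/mol above the reactant at its lowest located minimum, in electronic energy at B3LYP-D3(BJ)/def2-SVP in the gas phase. Beside it stands a barrier of 3.1 kcal/mol above the reactant at its lowest located minimum, in electronic energy at B3LYP-D3(BJ)/6-31G(d)//B3LYP-D3(BJ)/def2-SVP in the gas phase.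

B: The second functional?

A: There the calculation has a barrier of 1.8 kcal/mol above the reactant at its lowest located minimum, in electronic energy at PBE0-D3(BJ)/def2-SVP//B3LYP-D3(BJ)/def2-SVP in the gas phase.

B: And the third, on its two basis sets?

A: That functional comes with a barrier of 5.0 kcal/mol above the reactant at its lowest located minimum, in electronic energy at ωB97X-D/def2-SVP//B3LYP-D3(BJ)/def2-SVP in the gas phase. On the second basis set, the saddle point stands at a barrier of 6.2 kcal/mol above the reactant at its lowest located minimum, in electronic energy at ωB97X-D/6-311+G(d,p)//B3LYP-D3(BJ)/def2-SVP in the gas phase.

B: The last one?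

A: The list of barriers closes with a barrier of 6.5 kcal/mol above the reactant at its lowest located minimum, in electronic energy at ωB97M-V/def2-TZVP//B3LYP-D3(BJ)/def2-SVP in the gas phase.

B: What about the product, on the same structures and in the same order?

A: The computed step has a reaction energy of -23.4 kcal/mol between the reactant and the product, each at its lowest located minimum, in electronic energy at B3LYP-D3(BJ)/def2-SVP in the gas phase, and next to it a reaction energy of -24.2 kcal/mol between the reactant and the product, each at its lowest located minimum, in electronic energy at B3LYP-D3(BJ)/6-31G(d)//B3LYP-D3(BJ)/def2-SVP in the gas phase. Then come a reaction energy of -24.9 kcal/mol between the reactant and the product, each at its lowest located minimum, in electronic energy at PBE0-D3(BJ)/def2-SVP//B3LYP-D3(BJ)/def2-SVP in the gas phase and a reaction energy of -26.2 kcal/mol between the reactant and the product, each at its lowest located minimum, in electronic energy at ωB97X-D/def2-SVP//B3LYP-D3(BJ)/def2-SVP in the gas phase. The two remaining levels have a reaction energy of -24.6 kcal/mol between the reactant and the product, each at its lowest located minimum, in electronic energy at ωB97X-D/6-311+G(d,p)//B3LYP-D3(BJ)/def2-SVP in the gas phase and a reaction energy of -24.6 kcal/mol between the reactant and the product, each at its lowest located minimum, in electronic energy at ωB97M-V/def2-TZVP//B3LYP-D3(BJ)/def2-SVP in the gas phase.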